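`FC(F)(F)O/[CH:1]=[CH:5]/COC/[CH:8]=[CH:4]/[CH:6]=[CH2:2]`

Two bonds have to be made: C2-C1 forms and C8-C5 forms. Nothing is broken outright, but three double bonds must give way. C2-C6 drops to a single bond, C4-C8 drops to a single bond, and C1-C5 drops to a single bond, while C6-C4 rises to a double bond. All of this can be read from the reaction as drawn, `FC(F)(F)O/[CH:1]=[CH:5]/COC/[CH:8]=[CH:4]/[CH:6]=[CH2:2]>>FC(F)(F)O[C@H:1]1[CH2:2][CH:6]=[CH:4][C@@H:8]2COC[C@@H:5]21`.

What is being joined to what? In the reactant `[CH2:2]=[CH:6]/[CH:4]=[CH:8]/COC/[CH:5]=[CH:1]/OC(F)(F)F` the chain C2, C6, C4, C8 carries two double bonds next to each other, and C8 is tied through a methylene, an ether oxygen and another methylene to C5. C5 is doubly bonded to C1, which bears the trifluoromethoxy group. Both reacting parts belong to one molecule, so the step closes two rings at once: in the product `FC(F)(F)O[C@H:1]1[CH2:2][CH:6]=[CH:4][C@@H:8]2COC[C@@H:5]21` a six-membered carbon ring shares the C8-C5 bond with a five-membered ring that holds the ether oxygen. The shape of the transition state is cis.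

How high is the saddle point, and how much does the answer depend on the level that is asked? Before any energy can be quoted its terms must be fixed: energies are given in electronic energy at B3LYP-D3(BJ)/def2-SVP in the gas phase, unless something else is named, and a barrier is counted from the reactant at its lowest located minimum. The geometries of the saddle point and of the minima on both sides were optimised at B3LYP-D3(BJ)/def2-SVP; every other level is a single point on those structures.

What does the geometry's own level say of the whole step? From reactant to product it gives a reaction energy of -39.4 kcal/mol in electronic energy between the separate, relaxed molecules of the two sides at B3LYP-D3(BJ)/def2-SVP in the gas phase.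

What happens with the other basis set under the same name? For the same step one obtains a reaction energy of -40.8 kcal/mol in electronic energy between the separate, relaxed molecules of the two sides at B3LYP-D3(BJ)/6-31G(d)//B3LYP-D3(BJ)/def2-SVP in the gas phase. As for the height of the saddle point, in electronic energy in the gas phase, the change from B3LYP-D3(BJ)/def2-SVP to B3LYP-D3(BJ)/6-31G(d)//B3LYP-D3(BJ)/def2-SVP lowers the barrier, counted from the reactant at its lowest located minimum, by 1.5 kcal/mol.

And at the third level? Here the step comes with a reaction energy of -39.4 kcal/mol in electronic energy between the separate, relaxed molecules of the two sides at M06-2X/def2-TZVP//B3LYP-D3(BJ)/def2-SVP in the gas phase. For the climb, in electronic energy in the gas phase, the change from B3LYP-D3(BJ)/def2-SVP to M06-2X/def2-TZVP//B3LYP-D3(BJ)/def2-SVP raises the barrier, counted from the reactant at its lowest located minimum, by 3.8 kcal/mol.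

Which absolute values stand behind these shifts? Side by side, the barrier in electronic energy above the reactant at its lowest located minimum in the gas phase, always with the saddle point and the minima on both sides as optimised at B3LYP-D3(BJ)/def2-SVP, comes to 25.5 kcal/mol at B3LYP-D3(BJ)/def2-SVP, 23.9 kcal/mol at B3LYP-D3(BJ)/6-31G(d) and 29.3 kcal/mol at M06-2X/def2-TZVP.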